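Two bonds have to be made in `CC(=O)/[CH:4]=[N+:1](\C)[CH2-:7].COB(OC)[C:5]#[CH:3]>>COB(OC)[C:5]1=[CH:3][C@@H:4](C(C)=O)[N:1](C)[CH2:7]1`, C4-C3 and C7-C5, and the drawing marks none for breaking. Check the partners atom by atom. In `CC(=O)/[CH:4]=[N+:1](\C)[CH2-:7]`, N1 carries a methyl group and a formal positive charge, C4 carries an acetyl group and a hydrogen, and C7 is a methylene end with a formal negative charge. N1 is drawn with a double bond to C4 and a single bond to C7. In `COB(OC)[C:5]#[CH:3]`, C5 carries boron with its two methoxy groups, C3 carries a hydrogen, and the two carbons are joined by a triple bond. In `COB(OC)[C:5]1=[CH:3][C@@H:4](C(C)=O)[N:1](C)[CH2:7]1`, C3 and C5 are joined by a double bond, N1 and C4 are joined by a single bond, N1 still carries its methyl group, C4 its acetyl group and C5 its boron. Neither N1 nor C7 bears a formal charge there. The product holds a five-membered ring.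

As drawn, from left to right, this step is a 1,3-dipolar cycloaddition of an azomethine ylide to an alkyne.

Energies and distances lie beyond the drawing; they come from the calculation, and each has its terms. What follows is electronic energy at B3LYP-D3(BJ)/def2-SVP in the gas phase, with each barrier counted from the complex of the two partners, wherever nothing else is named. The bond orders are of Wiberg's kind, in the IAO basis. The path has a single stage.

The atoms to look at are C4 and C3, then C7 and C5, the pairs that the new bonds must join. 25% into the stretch of the path in which the bonds change, the electronic energy at B3LYP-D3(BJ)/def2-SVP in the gas phase stands at 5.0 kcal/mol above the complex of the two partners; C4-C3 is 2.31 Å long (bond order 0.25), C7-C5 is 2.51 Å long (0.17).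

Where, then, does the transition state lie? The transition state lies at 32% of the stretch of the path in which the bonds change. What do C4-C3 and C7-C5 look like at that spot? 32% into the stretch of the path in which the bonds change, the electronic energy at B3LYP-D3(BJ)/def2-SVP in the gas phase stands at 5.4 kcal/mol above the complex of the two partners; C4-C3 is 2.22 Å long (bond order 0.33), C7-C5 is 2.44 Å long (0.23). How high is it? The calculation gives a barrier of 5.4 kcal/mol at B3LYP-D3(BJ)/def2-SVP in the gas phase, in electronic energy, above the complex of the two partners. Beside it stands a barrier of 6.4 kcal/mol at ωB97M-V/def2-TZVP//B3LYP-D3(BJ)/def2-SVP in the gas phase, in electronic energy, above the complex of the two partners. How far have the bond changes come there? Judged by how far the bond changes have come at the transition state, 26% on average (under 40% early, over 60% late), the transition state is early; the per cent of the stretch says where it lies on the way, which is another measure. The transition state has the s-cis shape: the oxygen of the carbonyl group on C4 stands on the same side of its bond to C4 as the double bond between C4 and N1.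

What do C4-C3 and C7-C5 show on the other side of the transition state? 51% into the stretch of the path in which the bonds change, the electronic energy at B3LYP-D3(BJ)/def2-SVP in the gas phase stands at 0.8 kcal/mol above the complex of the two partners; C4-C3 is 1.95 Å long (bond order 0.61), C7-C5 is 2.22 Å long (0.44). The path goes on beyond the point at 51% of that stretch: the energy there is still 52.0 kcal/mol above the minimum at the product end of the path. The step comes out with a reaction energy of -51.2 kcal/mol at B3LYP-D3(BJ)/def2-SVP in the gas phase, in electronic energy, between the minima at the two ends of the path.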